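`C=C/[CH:7]=[N+:8](/C)[O-:4].COC[N:9]=[CH2:2]`

Which bonds among C7, N9, O4 and C2 do you have to make, and which have to give way, in `C=C/[CH:7]=[N+:8](/C)[O-:4].COC[N:9]=[CH2:2]>>C=C[C@H:7]1[N:8](C)[O:4][CH2:2][N:9]1COC`? As drawn, from left to right, this step is a 1,3-dipolar cycloaddition of a nitrone to an imine. Two bonds form: C7-N9 and O4-C2. What gives way? C7-N8 drops to a single bond. N9-C2 drops to a single bond as well. Now, what are you starting from? On the left stands the nitrone. C7 holds a hydrogen and a vinyl group and is double-bonded to N8. N8 carries a methyl group and O4, with a formal positive charge on N8 and a formal negative charge on O4. Its partner is the imine, in which N9 is double-bonded to C2, a methylene end, and N9 bears the methoxymethyl group. And what do you get on the right? You get one neutral molecule with a five-membered ring, running C7, N8, O4, C2, N9. C7 has four different substituents there, the hydrogen, the vinyl group, N8 and N9, and it is drawn as a defined stereocentre. Every structure stays as optimised in the gas phase; a solvent model changes the energy alone; as its zero a barrier has the separated molecules; all barriers rest on electronic energies from B3LYP-D3(BJ)/def2-SVP. This step has a barrier of 16.9 kcal/mol in a conductor-like polarizable continuum model of acetonitrile and one of 15.8 kcal/mol in the SMD (solvation model based on density) continuum model of acetonitrile; that makes a shift of -1.1 kcal/mol. Across the 65 steps counted in this class, the shifts centre on a median of -1.1 kcal/mol, with eight of ten inside -1.7 kcal/mol to -0.6 kcal/mol; this step, itself counted, lies within that span. For a further step that belongs to this class, to get the barrier in the SMD model of acetonitrile, take 1.1 kcal/mol off the one in the conductor-like model of acetonitrile; the margin that goes with the estimate is 0.6 kcal/mol (so far does the span reach from its median); such a margin leaves each model's own error aside; with 0.6 kcal/mol of margin on 1.1 kcal/mol, eight cases of ten share the sign of the shift, while its size runs from -1.7 kcal/mol to -0.6 kcal/mol. Put to this step, the rule gives 16.9 kcal/mol less 1.1 kcal/mol, or 15.8 kcal/mol: to the tenth the barrier computed in the SMD model of acetonitrile; with nothing taken off the gap would be 1.1 kcal/mol. This step's numbers are for its exo transition state.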